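`c1ccc(-[c:4]2nc[cH:6][n:8][n:9]2)cc1.CS[C:1]#[CH:7]`

Start with what hangs on the atoms that react. On the triazine, a phenyl group sits on C4 and C6 carries a hydrogen: `c1ccc(-[c:4]2nc[cH:6][n:8][n:9]2)cc1`. On the alkyne, a methylthio group sits on C1, attached through its sulfur, and C7 is the terminal carbon with a hydrogen: `CS[C:1]#[CH:7]`. Whole step as drawn: `c1ccc(-[c:4]2nc[cH:6][n:8][n:9]2)cc1.CS[C:1]#[CH:7]>>CS[c:1]1[cH:6]cn[c:4](-c2ccccc2)[cH:7]1.[N:8]#[N:9]`.

As drawn, from left to right, this step is a Diels-Alder reaction of a triazine or pyridazine with an alkyne in which dinitrogen leaves in the same kinetic step. From the saddle point the path followed at this level leads down to the aromatic ring and dinitrogen and passes the bicyclic adduct's geometry without stopping at a minimum.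

Ring walk for the triazine: C4, an unlabelled nitrogen, an unlabelled carbon with its hydrogen, C6, N8, N9, back to C4. That makes a six-membered ring with three nitrogens. C4 and C6 are three bonds apart whichever way round you count. The alkyne brings C1 and C7, joined by the triple bond. Two bonds form: C4-C7 ties the phenyl-bearing carbon to the hydrogen-bearing end of the alkyne, and C6-C1 ties the other ring carbon to the sulfur-bearing end. Two bonds break: C4-N9 and N8-C6. Those two cuts release N9 and N8 from the ring as dinitrogen, a molecule held by the N9-N8 triple bond. New in the product: a six-membered ring with one nitrogen, the unlabelled one from the triazine, with C7-C1 now a ring bond rather than a triple bond; C4 bears the phenyl group, C1 the methylthio group, and C6 and C7 one hydrogen each.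

In this class two molecules meet at the saddle point; level, geometries and harmonic frequencies: B3LYP-D3(BJ)/def2-SVP; ideal gases, 298.15 K, 1 atm each; barriers count from the separated molecules. A Gibbs free energy of activation adds to the electronic barrier the changes in zero-point energy, thermal enthalpy and, times minus the temperature, entropy. In free energy the barrier of this step reads 32.7 kcal/mol, in electronic energy 19.2 kcal/mol: they differ by the correction, +13.5 kcal/mol. Taken alone the entropy term amounts to +13.5 kcal/mol; joining two freely moving molecules into one unit at the saddle point trades translation and rotation for vibration. The class is counted over 40 steps: their median correction is +13.8 kcal/mol, and four in five of them fall between +12.2 kcal/mol and +14.7 kcal/mol; the step told here lies inside that range. To estimate a further step of this class, add 13.8 kcal/mol to its electronic barrier and expect to be within 1.6 kcal/mol, as for at least four in five counted steps. Applied here the rule yields 33.0 kcal/mol, the calculation 32.7 kcal/mol; that leaves 0.3 kcal/mol, which is inside the margin.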